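Exam question: along the path of `C[C:7]#[N+:9][CH2-:1].COC[C:3]#[C:8]C>>COC[C:3]1=[C:8](C)[C:7](C)=[N:9][CH2:1]1`, where does the transition state lie, how high does it stand, and how do the new bonds change?

Answer: two bonds have to be made, C7-C8 and C1-C3, and as drawn none has to be broken. One partner is `C[C:7]#[N+:9][CH2-:1]`: C7 carries a methyl group and shares a triple bond with N9, N9 bears the formal positive charge, and the methylene end C1, bonded to N9, bears the formal negative charge. The other partner, `COC[C:3]#[C:8]C`, is an alkyne: C3 carries a methoxymethyl group, C8 carries a methyl group, and the two share a triple bond. C1 and C7 are the two ends of the chain C1, N9, C7, and C3 and C8 are neighbours, so the two new bonds close a ring through C1, N9, C7, C8 and C3. The ring of the drawn product has five members. In it C3 and C8 share a double bond, as do C7 and N9, and neither N9 nor C1 carries a formal charge. The methoxymethyl group stays on C3, and the methyl groups stay on C7 and C8.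

As drawn, from left to right, this step is a 1,3-dipolar cycloaddition of a nitrile ylide to an alkyne.

For the progress of the bonds, note that bond orders are Wiberg bond orders in the IAO basis. For the heights along the path, what follows is electronic energy at B3LYP-D3(BJ)/def2-SVP in the gas phase, with each barrier counted from the complex of the two partners, wherever nothing else is named.

Look at the pairs C7, C8 and C1, C3: once 3% of the stretch of the path in which the bonds change lies behind, the electronic energy at B3LYP-D3(BJ)/def2-SVP in the gas phase has come to 8.8 kcal/mol above the complex of the two partners; C7-C8 measures 2.70 Å (bond order 0.06), C1-C3 measures 2.87 Å (0.05).

Where does the transition state lie? The transition state comes at 29% of the stretch of the path in which the bonds change. What do C7-C8 and C1-C3 measure there? Once 29% of the stretch of the path in which the bonds change lies behind, the electronic energy at B3LYP-D3(BJ)/def2-SVP in the gas phase has come to 11.8 kcal/mol above the complex of the two partners; C7-C8 measures 2.43 Å (bond order 0.20), C1-C3 measures 2.54 Å (0.19).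

How high does the transition state stand? The calculation gives an 11.8 kcal/mol barrier in electronic energy above the complex of the two partners at B3LYP-D3(BJ)/def2-SVP in the gas phase. Beside it stands a 13.1 kcal/mol barrier in electronic energy above the complex of the two partners at ωB97M-V/def2-TZVP//B3LYP-D3(BJ)/def2-SVP in the gas phase.

Which of the new bonds has come further at the transition state, C7-C8 or C1-C3? At the transition state, C7-C8 and C1-C3 are about equally far along. How far have the two forming bonds come there? The two forming bonds have made 19% of their change in bond order at the transition state, on average: by that measure (under 40% early, over 60% late) it is early; where it lies on the way, in per cent of the stretch, is another measure.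

Do C1-C3 and C7-C8 change together or one after the other? Along the path C1-C3 and C7-C8 change together. C7-C8 reaches half of its change at 54% of the stretch of the path in which the bonds change, and C1-C3 reaches half of its change at 52% of that stretch. Along the path the bonds change in one stage.

Now C7-C8 and C1-C3 once more: once 97% of the stretch of the path in which the bonds change lies behind, the electronic energy at B3LYP-D3(BJ)/def2-SVP in the gas phase has come to 60.9 kcal/mol below the complex of the two partners; C7-C8 measures 1.64 Å (bond order 0.98), C1-C3 measures 1.60 Å (0.97). The point at 97% of that stretch is not the path's end: its energy stands 26.1 kcal/mol above the minimum at the product end of the path. The step has a reaction energy that comes to -87.0 kcal/mol in electronic energy between the minima at the two ends of the path at B3LYP-D3(BJ)/def2-SVP in the gas phase.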